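`O=[CH:8][C:5]#[C:4][CH3:7]`

Six atoms make up the ring in which the bonds change at the saddle point: H7, C7, C4, C5, C8 and H8. The starting material is `CC#CC=O`, written with labels as `O=[CH:8][C:5]#[C:4][CH3:7]`. It carries a methyl group on one end of the triple bond and an aldehyde group on the other. The methyl carbon C7 gives up H7, and the aldehyde carbon C8 gives up H8. In bond terms, C7-H7 breaks, C8-H8 breaks, and H7-H8 forms. The two hydrogens leave as `[H][H]`. What stays is the chain `[CH2:7]=[C:4]=[C:5]=[C:8]=O`, in which every link of the carbon backbone is drawn as a double bond. Along that backbone, C7-C4 rises to a double bond, C4-C5 drops to a double bond, and C5-C8 rises to a double bond.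

For somebody who wants to quote a barrier for this loss of hydrogen, two questions are open. How high is the barrier? And how does the number differ when other levels are applied to the same structures? A word on conventions comes before any energy: barriers are counted from the minimum at the reactant end of the path; unless something else is named they are given in electronic energy, in the gas phase, at B3LYP-D3(BJ)/def2-SVP. The saddle point and the minima on both sides of it were optimised at that level, and every other level is a single point on those structures.

The shifts come before the barriers. On the dispersion correction, at B3LYP-D3(BJ)/def2-SVP, in electronic energy, the D3(BJ) dispersion term lowers the barrier, counted from the minimum at the reactant end of the path, by 2.3 kcal/mol. For the next level, set against B3LYP-D3(BJ)/def2-SVP, M06-2X/def2-TZVP//B3LYP-D3(BJ)/def2-SVP raises the barrier, counted from the minimum at the reactant end of the path, by 7.9 kcal/mol, both in electronic energy in the gas phase. For the remaining one, set against B3LYP-D3(BJ)/def2-SVP, ωB97M-V/def2-TZVP//B3LYP-D3(BJ)/def2-SVP raises the barrier, counted from the minimum at the reactant end of the path, by 6.8 kcal/mol, both in electronic energy in the gas phase.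

Now the barriers themselves, in that order of levels. The geometry's own level gives a 67.7 kcal/mol barrier in electronic energy above the minimum at the reactant end of the path at B3LYP-D3(BJ)/def2-SVP in the gas phase. Leaving out the dispersion term, the calculation finds a 70.1 kcal/mol barrier in electronic energy above the minimum at the reactant end of the path at B3LYP/def2-SVP//B3LYP-D3(BJ)/def2-SVP in the gas phase. The third entry is a 75.7 kcal/mol barrier in electronic energy above the minimum at the reactant end of the path at M06-2X/def2-TZVP//B3LYP-D3(BJ)/def2-SVP in the gas phase. The fourth is a 74.6 kcal/mol barrier in electronic energy above the minimum at the reactant end of the path at ωB97M-V/def2-TZVP//B3LYP-D3(BJ)/def2-SVP in the gas phase.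

What does the reaction cost from one end of the path to the other? Here the geometry's own level yields a 33.1 kcal/mol reaction energy in electronic energy between the minima at the two ends of the path at B3LYP-D3(BJ)/def2-SVP in the gas phase. Next stands a 32.9 kcal/mol reaction energy in electronic energy between the minima at the two ends of the path at B3LYP/def2-SVP//B3LYP-D3(BJ)/def2-SVP in the gas phase. Then comes a 37.2 kcal/mol reaction energy in electronic energy between the minima at the two ends of the path at M06-2X/def2-TZVP//B3LYP-D3(BJ)/def2-SVP in the gas phase. The series closes with a 39.1 kcal/mol reaction energy in electronic energy between the minima at the two ends of the path at ωB97M-V/def2-TZVP//B3LYP-D3(BJ)/def2-SVP in the gas phase.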